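Take the step as drawn: `[cH:11]1[cH:7][n:1][n:10][cH:2][n:5]1.CC[C:9](C)=[CH2:3]>>CC[C@@:9]1(C)[C@H:7]2[CH:11]=[N:5][C@H:2]([N:10]=[N:1]2)[CH2:3]1`. What sits on the reacting atoms? The ring of `[cH:11]1[cH:7][n:1][n:10][cH:2][n:5]1` has six atoms, three of them nitrogen. C7 carries a hydrogen and has N1 and C11 as neighbours; C2 carries a hydrogen and stands between N10 and N5. C7 and C2 face each other in the ring, joined through N1 and N10 on one side and through C11 and N5 on the other. In `[CH2:3]=[C:9](C)CC`, C3 is a methylene end, and C9 bears a methyl and an ethyl group. C7-C9 and C2-C3 are the two new bonds. C9-C3 drops to a single bond, N1-N10 rises to a double bond, and C11-N5 rises to a double bond. The product `CC[C@]1(C)C[C@@H]2N=C[C@H]1N=N2` keeps all three nitrogens.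

The step drawn here, read from left to right, is a Diels-Alder reaction of an azine with an alkene.

How high is the barrier of this step? A sceptic asks in return: high above what, by which method, and in which surroundings? Before any number, the terms have to be fixed: energies are given in electronic energy at ωB97M-V/def2-TZVP//B3LYP-D3(BJ)/def2-SVP in the gas phase, unless something else is named, and a barrier is counted from the separated molecules. The calculation arrives at a barrier of 20.3 kcal/mol in electronic energy above the separated molecules at ωB97M-V/def2-TZVP//B3LYP-D3(BJ)/def2-SVP in the gas phase.

Is that the whole answer? Two partners can settle into a complex before they react, and that minimum is a starting point of its own. What does the climb come to from there? The step shows a barrier of 24.4 kcal/mol in electronic energy above the complex of the two partners at ωB97M-V/def2-TZVP//B3LYP-D3(BJ)/def2-SVP in the gas phase. How far apart do the two starting points lie? Counted from the complex of the two partners the barrier in electronic energy at B3LYP-D3(BJ)/def2-SVP in the gas phase is 5.6 kcal/mol higher than counted from the separated molecules. Keep basis-set superposition in mind: with a double-zeta basis, partners that sit close use each other's basis functions, so the complex and the saddle point both come out a few kcal/mol too low relative to the separated molecules.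

Now hold the geometries fixed and change only the method used for the energy. What does each method give? On the geometries optimised at B3LYP-D3(BJ)/def2-SVP, the saddle point's and those of the minima on both sides, the barrier in electronic energy above the separated molecules in the gas phase comes to 16.6 kcal/mol at B3LYP-D3(BJ)/def2-SVP, 15.7 kcal/mol at B3LYP-D3(BJ)/6-31G(d), 16.1 kcal/mol at PBE0-D3(BJ)/def2-TZVP and 20.3 kcal/mol at ωB97M-V/def2-TZVP. How far does each alternative move the number? Set against B3LYP-D3(BJ)/def2-SVP, B3LYP-D3(BJ)/6-31G(d)//B3LYP-D3(BJ)/def2-SVP moves the barrier, counted from the separated molecules, by 0.9 kcal/mol, which counts as about the same, both in electronic energy in the gas phase. Next in that comparison, set against B3LYP-D3(BJ)/def2-SVP, PBE0-D3(BJ)/def2-TZVP//B3LYP-D3(BJ)/def2-SVP moves the barrier, counted from the separated molecules, by 0.5 kcal/mol, which counts as about the same, both in electronic energy in the gas phase.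

One question remains on the barrier: do surroundings around the molecules move it, and does the choice of continuum model matter? Two solvents have been tried, each with two models. For the first solvent, going from the gas phase to a conductor-like polarizable continuum model of acetonitrile at B3LYP-D3(BJ)/def2-SVP, in electronic energy, moves the barrier, counted from the separated molecules, by 0.2 kcal/mol, which counts as about the same, while going from the gas phase to the SMD (solvation model based on density) continuum model of acetonitrile at B3LYP-D3(BJ)/def2-SVP, in electronic energy, raises the barrier, counted from the separated molecules, by 1.1 kcal/mol. For the second solvent, going from the gas phase to a conductor-like polarizable continuum model of toluene at B3LYP-D3(BJ)/def2-SVP, in electronic energy, moves the barrier, counted from the separated molecules, by 0.0 kcal/mol, which counts as about the same, while going from the gas phase to the SMD (solvation model based on density) continuum model of toluene at B3LYP-D3(BJ)/def2-SVP, in electronic energy, raises the barrier, counted from the separated molecules, by 2.0 kcal/mol.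

Where does the step lead? The path ends with a reaction energy of -13.4 kcal/mol in electronic energy between the minima at the two ends of the path at ωB97M-V/def2-TZVP//B3LYP-D3(BJ)/def2-SVP in the gas phase. Beside it stands a reaction energy of -7.8 kcal/mol in electronic energy between the minima at the two ends of the path at B3LYP-D3(BJ)/def2-SVP in the gas phase.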